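In `CC[C:7](C)=[C:4]=O.N#Cc1cccc([CH:3]=[O:5])c1>>CC[C@:7]1(C)[C:4](=O)[O:5][C@@H:3]1c1cccc(C#N)c1`, an ethyl group and a methyl group sit on C7, while a hydrogen and a benzene ring sit on C3. The step drawn here, read from left to right, is a [2+2] cycloaddition of a ketene with a carbonyl compound to a beta-lactone.

The first reactant is the ketene, a chain of C7, C4 and a terminal oxygen, with a double bond between each neighbouring pair of atoms. C4 carries no group of its own, whereas C7 bears two different alkyl groups. The second reactant is a benzaldehyde: C3 is the aldehyde carbon, O5 is the aldehyde oxygen, and the two are joined by a double bond. A cyano group stands on the benzene ring, meta to the ring carbon that bears C3.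

The single product is the beta-lactone, whose four-membered ring consists of three carbons and one oxygen. Two bonds form. C7-C3 is a new bond, and it joins the ketene carbon bearing the two alkyl groups to the aldehyde carbon. C4-O5 is a new bond as well, and it joins the carbonyl carbon of the ketene to the aldehyde oxygen. C7-C4 drops to a single bond, and C3-O5 drops to a single bond. Within the ring, C4 is the lactone carbonyl carbon and O5 is the ring oxygen. C7 now has four carbon neighbours. C3 has the hydrogen, the benzene ring, C7 and O5 as its four neighbours. The product is drawn with a defined configuration at C7 and at C3, and each of these carbons bears four different groups.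

All energies are electronic energies in the gas phase; the geometries come from B3LYP-D3(BJ)/def2-SVP and stay the same at both levels; by reaction energy is meant the difference between the separate, relaxed molecules of the two sides. At B3LYP-D3(BJ)/def2-SVP this step's reaction energy is -32.5 kcal/mol; at B3LYP-D3(BJ)/def2-TZVP it is -26.2 kcal/mol; the shift is +6.3 kcal/mol. Within the class, over 383 counted steps, the median shift is +6.3 kcal/mol and eight of ten fall between +5.4 kcal/mol and +7.4 kcal/mol; this step is among those counted and lies inside that span. With a further step of this class in hand, add 6.3 kcal/mol to its reaction energy at B3LYP-D3(BJ)/def2-SVP to estimate the one at B3LYP-D3(BJ)/def2-TZVP, usually to within 1.1 kcal/mol, that span's farthest reach from its median; the margin is on the shift between the two levels alone, not on how accurate either level is. On this step -32.5 kcal/mol plus 6.3 kcal/mol gives -26.2 kcal/mol, which is the value computed at B3LYP-D3(BJ)/def2-TZVP to the tenth.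

How often such an estimate holds was counted on some computed cases of the class; for further cases it may hold less often.

With the geometries unchanged, a better level, ωB97M-V/def2-TZVP, gives this step a reaction energy of -34.5 kcal/mol.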